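As drawn, the reaction `N[C:7](O)([CH:9]=O)[CH:4]=[CH2:3]>>N/[C:7](O)=[CH:4]/[CH2:3][CH:9]=O` centres on C7, which carries four groups: an amino group, a hydroxyl group, a formyl group with its carbon C9, and a vinyl group joined through C4 and ending in the methylene carbon C3. A class means here the same pattern of bonds that form, break or change their order, between the same elements; its members are steps of two public data sets, computed anew. The reactant `[CH2:3]=[CH:4][C:7](N)(O)[CH:9]=O` holds no ring, and its four carbon atoms are all reacting atoms: C7 bears no hydrogen, C9 bears one hydrogen and a double bond to oxygen, C4 bears one hydrogen, and C3 bears two. Nitrogen and both oxygen atoms keep their bonds as drawn: the amino and hydroxyl groups stay on C7, and the formyl oxygen stays on C9. The step carries the formyl group from C7 to C3, across the three-carbon unit C7, C4, C3. C7-C9 breaks and C9-C3 forms in the same step, so C9 changes its carbon partner while keeping its hydrogen and its oxygen. Within the unit, C4-C3 drops to a single bond and C7-C4 rises to a double bond. At the saddle point the reacting atoms C7, C9, C3 and C4 form a ring of four atoms. No hydrogen changes its carbon, and reactant and product are isomers. New in the product `N/[C:7](O)=[CH:4]/[CH2:3][CH:9]=O` are an aldehyde whose formyl carbon C9 is bonded to the methylene C3, and a carbon-carbon double bond whose end C7 bears the amino and hydroxyl groups. The geometries come from B3LYP-D3(BJ)/def2-SVP; the barriers, electronic energies in the gas phase, count from the minimum at the reactant end of the path. 50.0 kcal/mol at B3LYP/def2-SVP, 50.2 kcal/mol at B3LYP-D3(BJ)/def2-SVP: this step's barrier moves by +0.2 kcal/mol between the two. The class's own record, 808 steps computed alike: a median move of -0.4 kcal/mol, eight of ten from -1.4 kcal/mol to +0.4 kcal/mol: this step lies inside that span. The class's median move, -0.4 kcal/mol, is small: what counts on a next step of this class computed alike is the allowance: the barrier at B3LYP/def2-SVP with the median added came within 1.0 kcal/mol of the barrier at B3LYP-D3(BJ)/def2-SVP in eight of ten or more of these steps. For this step too the sum came within the allowance: 49.6 kcal/mol, 0.6 kcal/mol from its barrier at B3LYP-D3(BJ)/def2-SVP; taken as it is, the barrier at B3LYP/def2-SVP misses that at B3LYP-D3(BJ)/def2-SVP by 0.2 kcal/mol; this step is one of the 808 steps counted.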